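What has to happen to the atoms in this step, and how high is its barrier?

Take the bonds that have to be made and broken in `C[S:9](C)=O.Clc1ccc([C:5](=[O:4])[O:3][OH:2])cc1>>C[S:9](C)(=O)=[O:2].Clc1ccc([C:5]([OH:4])=[O:3])cc1`: S9-O2 and H2-O4 form, O2-H2 and O2-O3 break. As drawn, from left to right, this step is an oxidation of a sulfoxide to a sulfone by a peracid. The barrier is computed for the neutral sulfoxide and the neutral peracid in the gas phase, so it gives no rate, and this step alone does not show how a sulfoxide compares with its sulfide.

Now look at each molecule as drawn. The left one is dimethyl sulfoxide: S9 carries two methyl groups and one oxygen atom, three neighbours in all. The right one is para-chloroperbenzoic acid, a benzene ring with a chlorine on one carbon and the peracid group on the carbon opposite. That group begins at C5, which is double-bonded to O4 and single-bonded to O3. O3 is joined to O2, and O2 is joined to H2. O2 has exactly two neighbours, O3 and H2, and the step takes both from it. O4, the carbonyl oxygen, has C5 as its one neighbour, and it is the atom that receives H2. S9 is the atom that receives O2. Two molecules enter, two leave, and one atom, O2, is handed from the peracid to the sulfur.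

What is new on the right of the arrow? In dimethyl sulfone, S9 bears four neighbours, two methyl groups and two oxygen atoms, with O2 as the new one. In the other product, para-chlorobenzoic acid, C5-O4 drops to a single bond, O3-C5 rises to a double bond, and O4 bears the former H2 as a new hydroxyl group.

Both barriers count from the separated molecules, at B3LYP-D3(BJ)/def2-SVP, with geometries and harmonic frequencies of that level, as ideal gases at 298.15 K and 1 atm each; in this class two molecules meet at the saddle point. To reach a free energy of activation the electronic barrier is corrected for zero-point energy, for thermal enthalpy and, through minus the temperature times its change, for entropy. This step's barrier goes from 5.1 kcal/mol in electronic energy to 15.8 kcal/mol in free energy: by +10.7 kcal/mol. +10.7 kcal/mol is the entropy term by itself: where two molecules moved and turned freely, one unit does so at the saddle point, and the rest has become vibration. In the 53 steps counted for this class the median correction is +11.0 kcal/mol, four in five from +10.4 kcal/mol to +11.7 kcal/mol; this step's correction lies inside that range. With only the electronic barrier of a further step in hand: add 11.0 kcal/mol, keep 0.7 kcal/mol as margin; at least four of five counted steps lay inside. Tried on this step: 5.1 kcal/mol and 11.0 kcal/mol add up to 16.1 kcal/mol; the calculation gives 15.8 kcal/mol: 0.3 kcal/mol off, inside the margin.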